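`CCN[CH2:1][C:5]#[N:9]`

How much does the barrier of this step depend on the kind of calculation, and what do I allow for on a next step like it?

Start with the drawing, where the methylene carbon C1 carries an amino nitrogen on one side and a cyano group on the other: `CCN[CH2:1][C:5]#[N:9]>>CCN[CH2:1][N+:9]#[C-:5]`. In this step, as in every member of its class, a carbon-nitrogen bond forms and a carbon-carbon bond breaks; the members are steps that start from one molecule, all from two public data sets and recomputed here. Of a structure only the changing bonds, and which of them have an atom in common, decide on membership; 10 non-hydrogen atoms is the largest member's size.

The reactant is a secondary amine and a nitrile in one open chain. Its amino nitrogen bears an ethyl group, a hydrogen and C1, which places that nitrogen directly next to the reacting carbon and the ethyl group one atom further out. C1 also bears two hydrogens, and its remaining bond goes to C5, the carbon of the cyano group. C5 is joined to N9 by a triple bond. C5 carries nothing beyond C1 and N9, and N9, at the end of the chain, carries nothing beyond C5. In the step, C1-C5 breaks. The product is an isocyanide: the new bond C1-N9 places N9 on the methylene carbon, N9 now bears a formal positive charge, and C5, now at the end of the chain, bears a formal negative charge.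

Both barriers are electronic energies in the gas phase, counted from the minimum at the reactant end of the path, on geometries from B3LYP-D3(BJ)/def2-SVP. This step's barrier reads 47.6 kcal/mol at B3LYP-D3(BJ)/def2-SVP and 45.6 kcal/mol at ωB97M-V/def2-TZVP, a move by -2.0 kcal/mol. Of its class 297 steps are computed alike: for them that move has a median of -1.9 kcal/mol, and eight of ten lie between -5.2 kcal/mol and +5.7 kcal/mol: this step lies inside that span. The class moves by -1.9 kcal/mol in the median, by less than its allowance; on a single step the median may help or not; what carries over to a next step computed alike is the barrier at B3LYP-D3(BJ)/def2-SVP plus the class's median, with an allowance of 7.6 kcal/mol, as an estimate of the barrier at ωB97M-V/def2-TZVP: of the steps counted, eight of ten or more bear that out. This step's own two misses: 2.0 kcal/mol with nothing added, 0.1 kcal/mol with the median added (45.7 kcal/mol against 45.6 kcal/mol); the second is within the allowance. This step belongs to the 297 steps counted.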